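`[CH2:8]=[S+:7][O-:4].FC(F)(F)c1ccc([C:9]#[CH:3])cc1`

Start with the bonds: C8-C9 and O4-C3 have to be made in `[CH2:8]=[S+:7][O-:4].FC(F)(F)c1ccc([C:9]#[CH:3])cc1>>FC(F)(F)c1ccc([C:9]2=[CH:3][O:4][S:7][CH2:8]2)cc1`, and no bond has to be broken outright. What happens to the bonds already there? C8-S7 drops to a single bond, and C9-C3 drops to a double bond.

Now read the left side of the arrow. You have two partners. In `[CH2:8]=[S+:7][O-:4]` the methylene carbon C8 is doubly bonded to S7, S7 carries a formal plus charge, and O4, singly bonded to S7, carries a formal minus charge. So sulfur stands in the middle, with a carbon end and an oxygen end. The second partner, `[CH:3]#[C:9]c1ccc(C(F)(F)F)cc1`, has a terminal triple bond: C3 bears the hydrogen, and C9 bears the benzene ring, with the trifluoromethyl group para to the triple bond.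

Which end meets which? Read the labels: the carbon end C8 binds C9, the carbon with the ring, and the oxygen end O4 binds C3, the carbon with the hydrogen.

What comes out? `FC(F)(F)c1ccc([C:9]2=[CH:3][O:4][S:7][CH2:8]2)cc1` holds a ring of five atoms: C9, C3, O4, S7 and C8, in that order around the ring. The double bond lies between C9 and C3, so C3 carries O4 and its hydrogen, and C9 carries C8 and the benzene ring. Sulfur has two single bonds, one to O4 and one to C8. And the formal charges? Neither S7 nor O4 carries one in the product. What about the hydrogens? As drawn, the one on C3 stays on C3, and both on C8 stay on C8.

Count the atoms that take part: C8, S7 and O4 from one partner, C9 and C3 from the other. At the saddle point of this step these reacting atoms form a ring of five atoms.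

No structure was relaxed in a solvent: each number there rests on single points at the gas-phase geometries and is set against the gas phase; energies are electronic, at B3LYP-D3(BJ)/def2-SVP, the barrier counted from the complex of the two partners; 0.5 kcal/mol or less counts as about the same. The calculation gives this step a barrier of 20.2 kcal/mol in the gas phase. Acetonitrile raises the barrier by 0.8 kcal/mol in the conductor-like model and lowers it by 0.5 kcal/mol in SMD: the second counts as about the same as in the gas phase. Toluene raises the barrier by 0.4 kcal/mol in the conductor-like model and lowers it by 0.6 kcal/mol in SMD: the first counts as about the same as in the gas phase. In the conductor-like model the barrier comes out about the same in acetonitrile and in toluene: 0.4 kcal/mol apart. By charge is meant the IAO charge. The labelled atoms are C8, S7 and O4 of the first partner and C9 and C3 of the triple bond; at them C8-C9 and O4-C3 form, C8-S7 drops to a single bond and C9-C3 drops to a double bond. Signs aside, the labelled atoms bear 0.52 e less charge at the transition state than at the reactant end of the path. In every 100 steps computed alike whose labelled atoms bear over 0.10 e less charge, signs aside, at the transition state, acetonitrile in the conductor-like model lowers the barrier in 31, raises it in 34 and leaves it about the same in 35: this step belongs to the 34 with the higher barrier; in SMD acetonitrile leaves this step's barrier about the same. With the geometries unchanged, a better level, ωB97M-V/def2-TZVP, gives this step a gas-phase barrier of 27.5 kcal/mol.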